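At the reactant end of the path stands the amine oxide `CC(C)(C)[C@H:8]([CH3:6])[N+:1](C)(C)[O-:3]`. Its nitrogen N1 carries a formal positive charge and holds two methyl groups, the oxygen O3 with a formal negative charge, and the carbon C8. C8 bears one hydrogen, a tert-butyl group and the methyl carbon C6, and it is a stereocentre. One of the hydrogens on C6 is named H6. The product side shows two separate molecules, the alkene `[CH2:6]=[CH:8]C(C)(C)C` and the hydroxylamine `C[N:1](C)[OH:3]`. Comparing the two sides gives the bonds that change. H6 has moved from C6 to O3, so H6-O3 forms and H6-C6 breaks. C8 has lost N1, so C8-N1 breaks as well. C6-C8 rises to a double bond, and C8 is no longer a stereocentre. In all, two bonds break and one new bond forms. In the hydroxylamine, N1 and O3 are both formally neutral, and O3 is still bound to N1. The two methyl groups on N1 and the tert-butyl group on C8 stand in the products as they stand in the reactant.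

Several things stay open from the drawings alone. Where on the path does the transition state lie? How high does it stand above the reactant? In how many stages does the path run? And do the two bonds to H6 change together or one after the other?

Two conventions come in here. Energies are given in electronic energy at B3LYP-D3(BJ)/def2-SVP in the gas phase, unless something else is named, and a barrier is counted from the minimum at the reactant end of the path. Bond orders are Wiberg bond orders in the IAO basis and charges are IAO charges.

The molecule is best watched at H6, between C6 and O3, and at the gap between C8 and N1. 50% into the stretch of the path in which the bonds change, the electronic energy at B3LYP-D3(BJ)/def2-SVP in the gas phase stands at 11.7 kcal/mol above the minimum at the reactant end of the path; H6-O3 is 1.57 Å long (bond order 0.18), H6-C6 is 1.16 Å long (0.74), C8-N1 is 2.12 Å long (0.48).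

The next place to look for is the top of the profile. On this path, the transition state comes at 58% of the stretch of the path in which the bonds change, and judged by how far the bond changes have come, the transition state is central. The height of that top comes next. The calculation gives a barrier in electronic energy above the minimum at the reactant end of the path at B3LYP-D3(BJ)/def2-SVP in the gas phase that comes to 13.3 kcal/mol. Beside it stands a barrier in electronic energy above the minimum at the reactant end of the path at ωB97M-V/def2-TZVP//B3LYP-D3(BJ)/def2-SVP in the gas phase that comes to 23.4 kcal/mol. As for the course of the whole path, the path runs in one stage.

Attention now turns to H6 itself, the atom shared by the two bonds in question. In the calculation, along the path H6-C6 and H6-O3 change together. H6-C6 and H6-O3 are about equally far along at the transition state. H6-O3 reaches half of its change at 59% of the stretch of the path in which the bonds change, and H6-C6 reaches half of its change at 59% of that stretch. The other bond that breaks has its own mark: C8-N1 reaches half of its change at 54% of that stretch.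

The end of the stretch is the place to look at next, with the former H6 on O3 and with C8 and N1 apart. 99% into the stretch of the path in which the bonds change, the electronic energy at B3LYP-D3(BJ)/def2-SVP in the gas phase stands at 3.8 kcal/mol below the minimum at the reactant end of the path; H6-O3 is 0.98 Å long (bond order 0.79), H6-C6 is 1.95 Å long (0.07), C8-N1 is 2.60 Å long (0.06).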